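What has to change, bond by bond between the labelled atoms, in `O=[S:9]1(=O)[CH2:4][CH:3]=[CH:2][CH:7]=[C:6](c2ccccc2Cl)[CH2:1]1>>O=[S:9]=O.Clc1ccccc1[C:6](/[CH:7]=[CH:2]\[CH:3]=[CH2:4])=[CH2:1]`?

The bonds to break are C4-S9 and C1-S9, and the remaining changes lie along the carbon chain from C4 to C1. As drawn, from left to right, this step is a cheletropic loss of sulfur dioxide from a 2,7-dihydrothiepine 1,1-dioxide to a hexa-1,3,5-triene whose middle double bond is cis along the chain.

The reactant is a single seven-membered ring of six carbons and one sulfur. S9 closes this ring and carries two oxygens, each drawn double-bonded to it. Both carbons bonded to S9 are methylene groups: C4 is joined to C3, and C1 is joined to C6. The double bonds of the ring are drawn at C3-C2 and C7-C6, with the single bond C2-C7 between them, so C3, C2, C7 and C6 form a diene inside the ring. C3, C2 and C7 each carry one hydrogen. C6 is the one substituted ring carbon: besides C7 and C1, it bears a phenyl ring with a chlorine on the carbon next to the point of attachment.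

With C4-S9 and C1-S9 broken, the ring is open and S9 departs with its two oxygens as free sulfur dioxide. C4-C3 rises to a double bond, C2-C7 rises to a double bond and C6-C1 rises to a double bond, while C3-C2 drops to a single bond and C7-C6 drops to a single bond. C4 and C1 are now terminal methylene carbons, each double-bonded to its one carbon neighbour.

In this class one molecule passes through the saddle point; its barriers here are measured from the reactant at its lowest located minimum, at B3LYP-D3(BJ)/def2-SVP, on that level's own geometries and harmonic frequencies, the gas ideal at 1 atm, 298.15 K. A free energy of activation holds more than the electronic barrier: the changes in zero-point energy and thermal enthalpy, and the entropy change times minus the temperature. In electronic energy the barrier is 19.3 kcal/mol, in free energy 16.1 kcal/mol: this step's correction comes to -3.2 kcal/mol. By itself the entropy term is -1.2 kcal/mol: on one molecule's way to the saddle point, translation and nearly all rotation stay as they were. 109 of this class's steps give a median correction of -4.0 kcal/mol; their middle four fifths span -4.7 kcal/mol to -3.1 kcal/mol; the step told here lies inside that range. The rule to carry over: electronic barrier less 4.0 kcal/mol gives the barrier in free energy, within 0.9 kcal/mol for at least four in five counted steps. Here: 15.3 kcal/mol with the median correction, 16.1 kcal/mol by the calculation: 0.8 kcal/mol apart, inside the margin. B3LYP-D3(BJ)/def2-SVP puts this step's electronic barrier too low: on the same geometries ωB97M-V/def2-TZVP gives 36.8 kcal/mol.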